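Groups at the reacting atoms, read off `C[C:3](C)([CH:9]=O)[CH:5](O)O>>C[C:3](C)=[C:5](O)O.O=[CH2:9]`: C3 is a quaternary carbon bearing two methyl groups and joined to both C5 and C9; C9 is the carbon of a formyl group; C5 bears two hydroxyl groups and H5.

The steps of one class all share one pattern of changing bonds between the same elements; in this step a carbon-hydrogen bond forms, a carbon-carbon bond breaks, a carbon-hydrogen bond breaks and a carbon-carbon single bond becomes a double bond; the members are steps that start from one molecule, taken from two public data sets and computed anew. The sorting looks at the changing bonds and at which of them share an atom, at nothing beyond in the molecule; the members hold up to 10 non-hydrogen atoms.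

The reactant is a single open-chain molecule, an aldehyde and a geminal diol hanging on the same quaternary carbon. H5 is the one hydrogen on C5, and C9 carries its own hydrogen and its carbonyl oxygen. The C5-H5 bond breaks and the C9-H5 bond forms, which takes H5 from the diol carbon to the formyl carbon. C3-C9 breaks in the same step, and that splits the molecule in two. C3-C5 rises to a double bond. At the saddle point the reacting atoms form a ring of four atoms: C3, C5, H5 and C9. The products are an alkene and formaldehyde. In the alkene, C3 now bears the two methyl groups and the new double bond to C5, and C5 bears both hydroxyl groups on that double bond. In formaldehyde, C9 bears two hydrogens, the former H5 being the new one.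

Both barriers are electronic energies in the gas phase, counted from the minimum at the reactant end of the path, on geometries from B3LYP-D3(BJ)/def2-SVP. At B3LYP-D3(BJ)/def2-SVP this step's barrier is 59.3 kcal/mol, at ωB97M-V/def2-TZVP 64.1 kcal/mol: a move by +4.8 kcal/mol. Of its class 309 steps are computed alike: for them that move has a median of +2.7 kcal/mol, and eight of ten lie between +0.1 kcal/mol and +5.4 kcal/mol: this step lies inside that span. What carries over to a next step computed alike is the barrier at B3LYP-D3(BJ)/def2-SVP plus the class's median, with an allowance of 2.7 kcal/mol, as an estimate of the barrier at ωB97M-V/def2-TZVP: the sum lay that near in eight of ten or more of the steps counted. This step itself: 59.3 kcal/mol at B3LYP-D3(BJ)/def2-SVP against 64.1 kcal/mol at ωB97M-V/def2-TZVP, 4.8 kcal/mol apart; with the median added 62.0 kcal/mol, 2.1 kcal/mol apart: within the allowance. This step is one of the 309 steps counted.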